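What the forecaster could see was the drawing of the step and the bonds that change in it, and what it could not see was any number from the calculation. The drawing is this: `C[C@:6]1([CH:7]=O)[CH:9]=[CH:3][CH:1]=[C:2]1c1ccccc1F>>C[C:6]1=[C:2](c2ccccc2F)[CH:1]=[CH:3][C@@H:9]1[CH:7]=O`.

As drawn, from left to right, this step is a [1,5]-sigmatropic shift of an acyl group around a cyclopentadiene ring.

Read the drawing atom by atom. The ring is a five-membered carbon ring. Going round it, the atoms are C6, C9, C3, C1 and C2. C6 carries a methyl group and the formyl carbon C7, and its neighbour C2 carries the fluorophenyl ring. On the right of the arrow C7 is bonded to C9, which also bears a hydrogen, and the methyl group stays on C6. So C7-C9 forms and C7-C6 breaks in the same step. The ring double bonds shift as well: C6-C2 rises to a double bond, C3-C1 rises to a double bond, C9-C3 drops to a single bond and C1-C2 drops to a single bond. What the drawing leaves open is the height of the barrier, the lengths of the two changing bonds at the transition state, and the look of that transition state.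

The forecaster pictured a bridged transition state with C7 above the ring between C6 and C9. It reasoned that a formyl group should migrate readily, since its carbon could accept electron density from the ring during the transfer. It expected that help to bring the barrier well below that of an alkyl or hydrogen shift from the same site. The forecaster thought that conjugation of the fluorophenyl ring at C2 would steady the delocalised transition state a little. It reasoned that the step should release heat. It expected the breaking bond C7-C6 to be a little shorter at the transition state than the forming bond C7-C9, with both in the range of partly bonded carbon contacts. The forecaster judged that these points were enough to put a figure on the barrier and on each of the two lengths. It concluded that the transition state would be central.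

Now the calculation, and the climb itself. For the energies, what follows is enthalpy at ωB97M-V/def2-TZVP on geometries from B3LYP-D3(BJ)/def2-SVP in the gas phase wherever nothing else is named, with each barrier counted from the reactant at its lowest located minimum. The calculation gives a barrier in enthalpy above the reactant at its lowest located minimum at ωB97M-V/def2-TZVP//B3LYP-D3(BJ)/def2-SVP in the gas phase that comes to 26.1 kcal/mol. The blind forecast of 17.0 kcal/mol for the barrier in enthalpy above the reactant at its lowest located minimum at ωB97M-V/def2-TZVP//B3LYP-D3(BJ)/def2-SVP in the gas phase came out 9.1 kcal/mol too low.

The two changing bonds come next. The optimised structures have C7-C9 at 1.52 Å at the product end of the path and C7-C9 at 1.88 Å at the transition state. The forecast of 2.22 Å for C7-C9 came out 0.34 Å too long. For the bond that breaks, the computed geometry has C7-C6 at 1.55 Å at the reactant end of the path and C7-C6 at 1.91 Å at the transition state. The forecast of 2.12 Å for C7-C6 came out 0.21 Å too long. Placed side by side, C7-C9 at the transition state, 1.88 Å, and C7-C6, 1.91 Å, are about the same.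

Lengths are one yardstick and bond orders another, and here the bond orders are of Wiberg's kind, in the IAO basis and the charges are IAO charges, at B3LYP-D3(BJ)/def2-SVP. How far has each changing bond come at the transition state? The saddle point shows a bond order of 0.45 for C7-C9 at the transition state and a bond order of 0.41 for C7-C6. The ring has a bond order of 1.28 for C6-C2 and a bond order of 1.47 for C3-C1. Beside these stand a bond order of 1.32 for C9-C3 and a bond order of 1.36 for C1-C2. C7-C9 has made 46% of its change in bond order, and C7-C6 has made 56% of its change in bond order. On average the two forming and breaking bonds stand at 51% of their change in bond order, with a synchronicity of 0.90 at the transition state. The blind forecast that the transition state would be central holds: the saddle point is central.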